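The question is how high the barrier of this step stands and what each quoted value of it counts. The alkyne `C[C:6]#[C:5]C=O` carries the aldehyde group on C5 and a methyl group on C6, and the sulfine `[CH2:2]=[S+:4][O-:1]` has a bare methylene end, C2, joined to S4, which bears O1. The two molecules join in the step `[CH2:2]=[S+:4][O-:1].C[C:6]#[C:5]C=O>>C[C:6]1=[C:5](C=O)[O:1][S:4][CH2:2]1`. C2-C6 and O1-C5 form, and a ring of five atoms closes. C2-S4 drops to a single bond, and C5-C6 drops from a triple to a double bond. The step drawn here, read from left to right, is a 1,3-dipolar cycloaddition of a sulfine (a thiocarbonyl oxide) to an alkyne.

From the structures one would expect the aldehyde group to activate the alkyne. The forecaster reasoned that pairing C2 with C6 and O1 with C5 would suit the polarity of the partners and lower the barrier, but probably mistook that polarity, which in the usual picture pairs the negative O1 with the electrophilic C6. An unsubstituted sulfine should be a compact, rather reactive dipole. The forecaster argued that the stiffness of an alkyne and the bending at S4 would work the other way. The forecaster reasoned that turning two pi bonds into two sigma bonds would make the step downhill. The forecaster held that the weak sulfur-oxygen bond of the new ring and the lost conjugation of the alkyne with the aldehyde should temper that gain, but was mistaken about the conjugation, which the product keeps through its C5-C6 double bond.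

Barriers are counted from the separated molecules; unless something else is named they are given in electronic energy, in the gas phase, at ωB97M-V/def2-TZVP//B3LYP-D3(BJ)/def2-SVP. On that count the calculation gives a barrier of 21.2 kcal/mol in electronic energy above the separated molecules at ωB97M-V/def2-TZVP//B3LYP-D3(BJ)/def2-SVP in the gas phase. The blind forecast of 15.0 kcal/mol for the barrier in electronic energy above the separated molecules at ωB97M-V/def2-TZVP//B3LYP-D3(BJ)/def2-SVP in the gas phase lies 6.2 kcal/mol under the calculated value.

The kind of energy is the next choice. Zero-point energy comes in with a barrier of 22.9 kcal/mol in electronic energy with zero-point energy above the separated molecules at ωB97M-V/def2-TZVP//B3LYP-D3(BJ)/def2-SVP in the gas phase. Enthalpy brings a barrier of 22.1 kcal/mol in enthalpy above the separated molecules at ωB97M-V/def2-TZVP//B3LYP-D3(BJ)/def2-SVP in the gas phase. The free energy of activation is the difference in free energy between the saddle point and the starting state, the quantity that sets the rate of the step. Here the saddle point stands at a barrier of 35.8 kcal/mol in free energy (harmonic, 1 atm) above the separated molecules at ωB97M-V/def2-TZVP//B3LYP-D3(BJ)/def2-SVP in the gas phase. The treatment of the low modes is a further choice, and it yields a barrier of 35.6 kcal/mol in free energy (low modes after Grimme, 1 atm) above the separated molecules at ωB97M-V/def2-TZVP//B3LYP-D3(BJ)/def2-SVP in the gas phase. The standard state comes next: the harmonic treatment yields a barrier of 33.9 kcal/mol in free energy (harmonic, 1 M) above the separated molecules at ωB97M-V/def2-TZVP//B3LYP-D3(BJ)/def2-SVP in the gas phase, and the other treatment yields a barrier of 33.7 kcal/mol in free energy (low modes after Grimme, 1 M) above the separated molecules at ωB97M-V/def2-TZVP//B3LYP-D3(BJ)/def2-SVP in the gas phase.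

The count can also start from the complex that the two molecules form, where the calculation places a barrier of 24.7 kcal/mol in electronic energy above the complex of the two partners at ωB97M-V/def2-TZVP//B3LYP-D3(BJ)/def2-SVP in the gas phase. In free energy this zero carries a barrier of 29.9 kcal/mol in free energy (harmonic, 1 atm) above the complex of the two partners at ωB97M-V/def2-TZVP//B3LYP-D3(BJ)/def2-SVP in the gas phase. Counted from the complex of the two partners the barrier in electronic energy at B3LYP-D3(BJ)/def2-SVP in the gas phase is 5.6 kcal/mol higher than counted from the separated molecules. Keep basis-set superposition in mind: with a double-zeta basis, partners that sit close use each other's basis functions, so the complex and the saddle point both come out a few kcal/mol too low relative to the separated molecules.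

The path ends with a reaction energy of -48.7 kcal/mol in electronic energy between the minima at the two ends of the path at ωB97M-V/def2-TZVP//B3LYP-D3(BJ)/def2-SVP in the gas phase. The same path carries a reaction energy of -60.3 kcal/mol in electronic energy between the minima at the two ends of the path at B3LYP-D3(BJ)/def2-SVP in the gas phase. The step comes to a reaction energy of -52.2 kcal/mol in electronic energy between the separate, relaxed molecules of the two sides at ωB97M-V/def2-TZVP//B3LYP-D3(BJ)/def2-SVP in the gas phase. The blind forecast of -42.0 kcal/mol for the reaction energy in electronic energy between the separate, relaxed molecules of the two sides at ωB97M-V/def2-TZVP//B3LYP-D3(BJ)/def2-SVP in the gas phase lies 10.2 kcal/mol over the calculated value.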